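Where between these two molecules and their ring does the saddle point lie, and how high is it? We start from the drawing: `CS(=O)(=O)[N:8]=[N+:7]=[N-:9].C/[CH:4]=[CH:1]/OC(F)(F)F>>CS(=O)(=O)[N:8]1[N:7]=[N:9][C@H:1](OC(F)(F)F)[C@H:4]1C`. The step drawn here, read from left to right, is a 1,3-dipolar cycloaddition of an azide to an alkene. Here partner A is `CS(=O)(=O)[N:8]=[N+:7]=[N-:9]`, which bears N7, N8 and N9, and partner B is `C/[CH:4]=[CH:1]/OC(F)(F)F`, which bears C1 and C4.

Looking at the labels on the board, we see two bonds form, N8-C4 and N9-C1. The product holds a five-membered ring of three nitrogens and two carbons. C4-C1 drops to a single bond, and N8-N7 likewise. N8 carries the methylsulfonyl group, C1 carries the trifluoromethoxy group through its oxygen, and C4 carries a methyl group. Each carbon of the double bond thus meets a different nitrogen. Do the two new bonds form in one movement, or one behind the other? And how much of each is there at the top?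

Across the forming ring, the calculation has N8-C4 at 2.13 Å and N9-C1 at 2.17 Å at the transition state. For scale, the finished ring has N8-C4 measuring 1.47 Å at the product end of the path and N9-C1 measuring 1.48 Å. To put bonding on the board as well, we note that bond orders are Wiberg bond orders in the IAO basis and charges are IAO charges, at B3LYP-D3(BJ)/def2-SVP. The bond order of N8-C4 at the transition state, 0.30, and that of N9-C1, 0.35, are about the same. On average the two forming bonds stand at 34% of their change in bond order at the transition state. Beside that stands a synchronicity of 0.95 at the transition state. Along the path N9-C1 and N8-C4 change together, and along the path the bonds change in one stage. And the bonds being given up? The same structure has a bond order of 1.50 for C4-C1 at the transition state and a bond order of 1.37 for N8-N7. Where does all this put the saddle point on the path? This is an early transition state.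

Now we turn to energies, and one convention goes on the board: energies are given in free energy (harmonic, 1 M) at ωB97M-V/def2-TZVP//B3LYP-D3(BJ)/def2-SVP in the gas phase and a barrier is counted from the separated molecules, unless something else is named. Between which frontier orbitals of the partners is the gap narrower? The gap from the HOMO of partner A to the LUMO of partner B at B3LYP-D3(BJ)/def2-SVP, 8.4 eV, is larger than the gap from the HOMO of partner B to the LUMO of partner A at B3LYP-D3(BJ)/def2-SVP, 4.9 eV. What does it cost to bend each partner into its shape at the top? The electronic distortion energy of partner A at B3LYP-D3(BJ)/def2-SVP in the gas phase, 27.4 kcal/mol, is larger than that of partner B, 9.5 kcal/mol. Against that cost we set an electronic interaction energy of -21.9 kcal/mol between the two distorted partners at the transition state at B3LYP-D3(BJ)/def2-SVP in the gas phase. How high is the saddle point, then? We arrive at a 35.8 kcal/mol barrier in free energy (harmonic, 1 M) above the separated molecules at ωB97M-V/def2-TZVP//B3LYP-D3(BJ)/def2-SVP in the gas phase. And where does the step end? The ring closes with a reaction energy of -13.2 kcal/mol in free energy (harmonic, 1 M) between the separate, relaxed molecules of the two sides at ωB97M-V/def2-TZVP//B3LYP-D3(BJ)/def2-SVP in the gas phase.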